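Which bonds have to be made and broken in `CN(C)[C:8]([O:9][CH2:6][C:5](F)=[CH2:1])=[S:2]>>CN(C)[C:8](=[O:9])[S:2][CH2:1][C:5](F)=[CH2:6]`, and what stands on each side of the arrow?

The bond S2-C1 has to be made, and the bond O9-C6 has to be broken. The step drawn here, read from left to right, is a [3,3] rearrangement of an O-allylic thiono compound to the S-allylic thiolo compound, drawn as one step.

On the left stands `[CH2:1]=[C:5](F)[CH2:6][O:9][C:8](=[S:2])N(C)C`. Its C8 is a thiocarbonyl carbon: it carries a dimethylamino group, a double bond to S2 and a single bond to O9. O9 is joined to the methylene carbon C6, and C6 is joined to C5, the middle carbon of a chain of three. C5 bears a fluorine atom and a double bond to C1, a methylene end.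

On the right stands `[CH2:6]=[C:5](F)[CH2:1][S:2][C:8](=[O:9])N(C)C`. Here C8, with its dimethylamino group, is a carbonyl carbon: C8-O9 rises to a double bond, and S2-C8 drops to a single bond. S2 now links C8 to C1, which has become the methylene carbon joined to sulfur. Along the chain, C5-C1 drops to a single bond and C6-C5 rises to a double bond, and C6 is now the methylene end.

Reaction energies are differences between the reactant and the product, each at its lowest located minimum; one set of geometries, optimised at B3LYP-D3(BJ)/def2-SVP, serves both levels; the energies are electronic, in the gas phase. From B3LYP-D3(BJ)/def2-SVP to ωB97M-V/def2-TZVP this step's reaction energy goes from -12.5 kcal/mol to -13.7 kcal/mol: a shift of -1.2 kcal/mol. Among the 344 steps counted for this class, the median shift is -1.3 kcal/mol, with eight of ten between -1.9 kcal/mol and -0.8 kcal/mol; this step, one of those counted, lies inside that span. Given a further step of the class, take 1.3 kcal/mol off its reaction energy at B3LYP-D3(BJ)/def2-SVP to estimate the one at ωB97M-V/def2-TZVP, give or take 0.6 kcal/mol (how far that span reaches from its median); such a margin covers the move from one level to the other and says nothing of the error left at the second. Worked on this step, -12.5 kcal/mol less 1.3 kcal/mol makes -13.8 kcal/mol; at ωB97M-V/def2-TZVP the calculation gives -13.7 kcal/mol; the two values lie 0.1 kcal/mol apart, inside the margin.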